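I look at the groups first. In `C[N:6]=[N+:5]=[N-:4].CC(C)(C)O/[CH:9]=[CH:2]/C>>CC(C)(C)O[C@@H:9]1[N:4]=[N:5][N:6](C)[C@H:2]1C` a methyl group sits on N6 of the azide. C9 carries a tert-butoxy group through its oxygen, and one hydrogen. C2 carries a methyl group and one hydrogen. C2 and C9 share the double bond. N6-C2 forms. N4-C9 forms. I count two new bonds. C2-C9 drops to a single bond. N6-N5 drops to a single bond. The product is a ring of five atoms, with a nitrogen-nitrogen double bond inside it.

The step drawn here, read from left to right, is a 1,3-dipolar cycloaddition of an azide to an alkene.

How high should the barrier be? The forecaster reasoned that methyl azide would be a weak dipole with a large gap to its partner. The forecaster reasoned that the linear azide would pay for bending into the ring geometry. The forecaster thought that donation from the oxygen would trim the barrier. And the whole step? The forecaster reasoned that two pi bonds would be traded for two sigma bonds. It expected a release of energy.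

Now I fix my terms: energies are given in electronic energy at ωB97M-V/def2-TZVP//B3LYP-D3(BJ)/def2-SVP in the gas phase and a barrier is counted from the separated molecules, unless something else is named. I start from the bare electronic energy. The calculation gives a barrier of 22.5 kcal/mol above the separated molecules, in electronic energy at ωB97M-V/def2-TZVP//B3LYP-D3(BJ)/def2-SVP in the gas phase. The blind forecast of 22.0 kcal/mol for the barrier in electronic energy above the separated molecules at ωB97M-V/def2-TZVP//B3LYP-D3(BJ)/def2-SVP in the gas phase lies 0.5 kcal/mol under the calculated value and counts as a hit.

I move to the next kind of energy. Zero-point energy is the vibrational energy that a molecule keeps even at its lowest vibrational level. With that term I get a barrier of 23.6 kcal/mol above the separated molecules, in electronic energy with zero-point energy at ωB97M-V/def2-TZVP//B3LYP-D3(BJ)/def2-SVP in the gas phase. Enthalpy is my next stop, and I write down a barrier of 22.9 kcal/mol above the separated molecules, in enthalpy at ωB97M-V/def2-TZVP//B3LYP-D3(BJ)/def2-SVP in the gas phase. Free energy comes next, and I note a barrier of 36.6 kcal/mol above the separated molecules, in free energy (harmonic, 1 atm) at ωB97M-V/def2-TZVP//B3LYP-D3(BJ)/def2-SVP in the gas phase. I treat the low modes after Grimme and land on a barrier of 36.9 kcal/mol above the separated molecules, in free energy (low modes after Grimme, 1 atm) at ωB97M-V/def2-TZVP//B3LYP-D3(BJ)/def2-SVP in the gas phase. Then I switch the standard state and arrive at a barrier of 34.7 kcal/mol above the separated molecules, in free energy (harmonic, 1 M) at ωB97M-V/def2-TZVP//B3LYP-D3(BJ)/def2-SVP in the gas phase. The same switch with the Grimme treatment leaves a barrier of 35.0 kcal/mol above the separated molecules, in free energy (low modes after Grimme, 1 M) at ωB97M-V/def2-TZVP//B3LYP-D3(BJ)/def2-SVP in the gas phase.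

Now the starting point. The two partners can also begin as a complex, and I make that my zero. From there I have a barrier of 26.6 kcal/mol above the complex of the two partners, in electronic energy at ωB97M-V/def2-TZVP//B3LYP-D3(BJ)/def2-SVP in the gas phase. On the same zero, the Grimme treatment shows a barrier of 28.7 kcal/mol above the complex of the two partners, in free energy (low modes after Grimme, 1 atm) at ωB97M-V/def2-TZVP//B3LYP-D3(BJ)/def2-SVP in the gas phase.

How far apart do the two zeros lie? Counted from the complex of the two partners the barrier in electronic energy at B3LYP-D3(BJ)/def2-SVP in the gas phase is 5.9 kcal/mol higher than counted from the separated molecules. One caution: in a basis of this size each partner borrows the other's basis functions once the two are close, which lowers the complex and the transition state by a few kcal/mol against the separated molecules (basis-set superposition).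

I leave the saddle point now and go to the end of the path. I take the two minima first. The step shows a reaction energy that comes to -29.6 kcal/mol between the minima at the two ends of the path, in electronic energy at ωB97M-V/def2-TZVP//B3LYP-D3(BJ)/def2-SVP in the gas phase. The separate molecules show a reaction energy that comes to -33.7 kcal/mol between the separate, relaxed molecules of the two sides, in electronic energy at ωB97M-V/def2-TZVP//B3LYP-D3(BJ)/def2-SVP in the gas phase. The blind forecast of -26.0 kcal/mol for the reaction energy in electronic energy between the separate, relaxed molecules of the two sides at ωB97M-V/def2-TZVP//B3LYP-D3(BJ)/def2-SVP in the gas phase lies 7.7 kcal/mol over the calculated value.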